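The forecaster reasoned that `[CH3:7][c:1]1[cH:2][cH:4][n:3][nH:5]1` would shed dihydrogen in a single closed-shell event, with the hydrogen on N5 and one methyl hydrogen on C7 meeting across C1. The drawn structures set the frame. N5 carries H5, C7 carries H7, and both N5 and C7 are bonded to C1, so the reacting atoms H5, N5, C1, C7 and H7 close a ring of five. H7-H5 forms, C7-H7 breaks and N5-H5 breaks. What remains is `[CH2:7]=[C:1]1[CH:2]=[CH:4][N:3]=[N:5]1`, in which C7-C1 rises to a double bond outside the ring, beside `[H][H]`.

On the height of the barrier, the forecaster argued that the starting ring would give up the stabilisation of its cyclic conjugation on the way to a cross-conjugated product. It reasoned that two strong sigma bonds to hydrogen would have to be paid for, and that the net return would be one bond between the hydrogens and one weaker pi bond. The forecaster held that the methyl group should offer no help, since it thought no substituent there could stabilise the departing hydrogen. The forecaster thought that N3 could not assist either. A very high barrier was therefore expected. Because the forecaster judged the step to be strongly uphill, it expected a transition state close to the products. The hydrogens should then stand only slightly further apart than in the free molecule, and the methyl bond to H7 should be clearly stretched.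

The geometry comes first. The reactant begins with a C7-H7 distance of 1.10 Å at the reactant end of the path and an N5-H5 distance of 1.01 Å. At the saddle point the calculation gives H7-H5 at 0.89 Å and C7-H7 at 1.79 Å and N5-H5 at 1.60 Å at the transition state, while the released molecule ends with an H7-H5 distance of 0.76 Å at the product end of the path. The saddle point carries a single imaginary frequency of 1249i cm-1. Within that mode, C7-H7 makes up 47% of the stretching of the three forming and breaking bonds in the imaginary mode, and N5-H5 makes up 37% of the stretching of the three forming and breaking bonds in the imaginary mode.

How far the bonds have changed is the next question; by bond order is meant the Wiberg bond order in the IAO basis, by charge the IAO charge, at B3LYP-D3(BJ)/def2-SVP. According to the calculation, the three forming and breaking bonds have made 69% of their change in bond order on average at the transition state. For the two bonds to be given up, the bond order of C7-H7 at the transition state, 0.28, and that of N5-H5, 0.26, are about the same. The new bond shows an H7-H5 bond order of 0.62 at the transition state. In the ring and at the methylene carbon the calculation finds a C7-C1 bond order of 1.31 and an N3-N5 bond order of 1.49. The measure of evenness is a synchronicity of 0.96 at the transition state, and the path runs in one stage.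

The two hydrogens start out with unlike charges. The calculation puts 0.14 e on H7 at the reactant end of the path and 0.28 e on H5. At the saddle point it puts -0.06 e on H7 at the transition state and 0.12 e on H5.

For the energies, energies are given in electronic energy at M06-2X/def2-TZVP//B3LYP-D3(BJ)/def2-SVP in the gas phase, unless something else is named, and a barrier is counted from the minimum at the reactant end of the path. The calculation gives a reaction energy of 64.6 kcal/mol in electronic energy between the minima at the two ends of the path at M06-2X/def2-TZVP//B3LYP-D3(BJ)/def2-SVP in the gas phase. The climb to the saddle point comes out as a barrier of 111.4 kcal/mol in electronic energy above the minimum at the reactant end of the path at M06-2X/def2-TZVP//B3LYP-D3(BJ)/def2-SVP in the gas phase.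

The guesses can now be taken one at a time. On the energy, the blind forecast of 88.0 kcal/mol for the barrier in electronic energy above the minimum at the reactant end of the path at M06-2X/def2-TZVP//B3LYP-D3(BJ)/def2-SVP in the gas phase came out 23.4 kcal/mol too low. On the place of the saddle point along the path, the blind forecast that the transition state would be late holds: the saddle point is late. On the distance between the two hydrogens, the blind forecast of 0.95 Å for H7-H5 at the transition state came out 0.06 Å too long, which counts as a hit. On the methyl bond, the forecast of 1.52 Å for C7-H7 came out 0.27 Å too short.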